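`COc1ccc([C:2]2=[C:3](C)[C:1](=O)[C:9](=[O:5])[N:7]2C)cc1`

Two bonds have to break, N7-C9 and C9-C1, and no new bond is drawn between atoms that were apart. That is only a claim until the drawing is on the table: `COc1ccc([C:2]2=[C:3](C)[C:1](=O)[C:9](=[O:5])[N:7]2C)cc1>>COc1ccc(/[C:2]([C:3](C)=[C:1]=O)=[N:7]\C)cc1.[C-:9]#[O+:5]`. As drawn, from left to right, this step is a loss of carbon monoxide from a pyrrole-2,3-dione to an imidoylketene.

Check the left side atom by atom. It holds a five-membered ring. N7 carries a methyl group and is joined to C2 and C9. C2 carries the methoxyphenyl group and is double-bonded to C3. C3 carries a methyl group and is joined to C1. C1 is a carbonyl carbon joined to C9, and C9 is a second carbonyl carbon, with O5 as its oxygen.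

Now check the right side. C9 and O5 stand apart as carbon monoxide, with C9-O5 drawn triple where it was drawn double. The rest is an open chain in which N7-C2 rises to a double bond, C3-C2 drops to a single bond and C1-C3 rises to a double bond. C1 keeps its oxygen, and N7 keeps its methyl group.

The drawings give no lengths and no heights; those belong to the calculation, and its conventions come first. A sceptic wants them stated: energies are given in electronic energy at B3LYP-D3(BJ)/def2-SVP in the gas phase, unless something else is named, and a barrier is counted from the minimum at the reactant end of the path. Likewise, charges are IAO charges and bond orders are Wiberg bond orders in the IAO basis.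

Look at N7-C9 and C9-C1: how long are they on the way up, and what bond orders do they keep? 26% into the stretch of the path in which the bonds change, the electronic energy at B3LYP-D3(BJ)/def2-SVP in the gas phase stands at 33.9 kcal/mol above the minimum at the reactant end of the path; N7-C9 is 1.64 Å long (bond order 0.81), C9-C1 is 1.93 Å long (0.63).

Where on the path does the transition state lie? The transition state comes at 58% of the stretch of the path in which the bonds change. Judged by how far the bond changes have come, the transition state is late. The path has a single stage.

How high is that transition state, counted at each of two levels? The climb comes out as a barrier in electronic energy above the minimum at the reactant end of the path at B3LYP-D3(BJ)/def2-SVP in the gas phase that comes to 51.3 kcal/mol. Beside it stands a barrier in electronic energy above the minimum at the reactant end of the path at ωB97M-V/def2-TZVP//B3LYP-D3(BJ)/def2-SVP in the gas phase that comes to 48.2 kcal/mol.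

C9 remains the atom to test. What still ties C9 to N7 and to C1 on the far side of the transition state? 99% into the stretch of the path in which the bonds change, the electronic energy at B3LYP-D3(BJ)/def2-SVP in the gas phase stands at 46.8 kcal/mol above the minimum at the reactant end of the path; N7-C9 is 2.50 Å long (bond order 0.11), C9-C1 is 2.83 Å long (0.03). The point at 99% of that stretch is not the path's end: its energy stands 4.1 kcal/mol above the minimum at the product end of the path. The step carries a reaction energy of 42.7 kcal/mol in electronic energy between the minima at the two ends of the path at B3LYP-D3(BJ)/def2-SVP in the gas phase. On the same geometries the more reliable ωB97M-V/def2-TZVP gives this step a reaction energy of +33.4 kcal/mol.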